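`CC(C)/[CH:5]=[S+:9]/[O-:3].C1CC1[CH:1]=[CH2:2]>>CC(C)[C@H:5]1[S:9][O:3][C@H:1](C2CC2)[CH2:2]1`

`CC(C)/[CH:5]=[S+:9]/[O-:3].CC(C)O[CH:1]=[CH2:2]>>CC(C)O[C@H:1]1[O:3][S:9][C@H:5](C(C)C)[CH2:2]1`

Each of the two reactions drawn here, read from left to right, is a 1,3-dipolar cycloaddition of a sulfine (a thiocarbonyl oxide) to an alkene.

Both reactions start from the same sulfine: carbon C5 holds an isopropyl group and one hydrogen and is double-bonded to sulfur S9, and S9 carries oxygen O3, with a formal plus charge on S9 and a formal minus charge on O3. The partner in both is an alkene with a bare methylene end, C2, and a substituted end, C1, which also holds one hydrogen. Two bonds form: C5-C2 and O3-C1. C5-S9 drops to a single bond, and C2-C1 drops to a single bond. No atom leaves, so each product holds every atom of its two starting molecules. The one change sits on the alkene, directly on C1, an atom that takes on a new bond. In the cyclopropyl member, C1 carries a three-membered carbon ring, joined through one ring carbon. In the isopropoxy member, C1 carries an oxygen, and that oxygen carries an isopropyl group. The products are five-membered rings running S9, O3, C1, C2, C5, with neutral sulfur and ring oxygen. C5 keeps its isopropyl group, and C1 keeps the group of its member.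

The geometries come from B3LYP-D3(BJ)/def2-SVP for both kinds of energy, the harmonic frequencies from the same level; a gap is called only where it is larger than 1.0 kcal/mol; either member's barrier starts from the separated molecules; the level and the medium stay the same throughout: B3LYP-D3(BJ)/def2-SVP, in the gas phase; for the free energies every molecule counts as an ideal gas at 1 atm and 298.15 K; at the saddle point the two molecules move as one: of two molecules' translation and rotation only one molecule's is left, and the free energy counts that loss where the electronic energy does not. Each member's transition state is the exo one; the endo paths are not compared here.

For the cyclopropyl member the barrier in electronic energy is 7.7 kcal/mol, for the isopropoxy member it is 2.7 kcal/mol; the isopropoxy member's is the lower by 5.0 kcal/mol.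

The barriers in free energy are 21.8 kcal/mol for the cyclopropyl member and 16.2 kcal/mol for the isopropoxy member, a gap of 5.6 kcal/mol with the isopropoxy member as the lower.

The change from electronic energy to free energy moves the cyclopropyl member's barrier by +14.1 kcal/mol and the isopropoxy member's by +13.5 kcal/mol; the gap between the two, counted as the isopropoxy member's barrier less the cyclopropyl member's, changes from -5.0 kcal/mol to -5.6 kcal/mol, by 0.6 kcal/mol.

Taking the counted pairs of the class together, 436 pairs of 356 reactions, a single barrier moves by a median of 14.8 kcal/mol, the gap of a pair by a median of 0.4 kcal/mol, signs left aside; eight of ten gaps keep within 0.8 kcal/mol; the order that is called in electronic energy, in 297 pairs, stands in free energy in 245, is turned round in none and is too close to call in 52; this pair is among those counted.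

Should a further pair of this class come up, the estimate of the gap in free energy is the gap in electronic energy, to within 0.8 kcal/mol in eight cases of ten; against a gap's 0.4 kcal/mol, a barrier's own median move is 14.8 kcal/mol: twice as much or more; these numbers are on the change of the kind of energy alone, not on how true the harmonic treatment is.

For this pair the gap's move is 0.6 kcal/mol: within the 0.8 kcal/mol of eight in ten; the pair's order holds: the isopropoxy member has the lower barrier in electronic energy and in free energy.

How often such an estimate holds was counted on some computed cases of the class; for further cases it may hold less often.

A basis as small as def2-SVP describes oxidised sulfur poorly. Outside that comparison, on the same geometries, the more reliable ωB97M-V/def2-TZVP gives electronic barriers of 18.8 kcal/mol for the cyclopropyl member and 14.1 kcal/mol for the isopropoxy member.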